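Take nothing on trust; begin with what is drawn. The first reaction is `C[C@@H]1C[C@:11]2([O:10][CH2:7]2)[CH2:2]1>>C[C@@H]1C[C-:11]=[O+:10][CH2:7][CH2:2]1`, and the second reaction is `Nc1c[nH]c([NH2:3])[cH:1]1>>NC1=[C:1]=C([NH3+:3])N[CH-]1`.

Turn to the first reaction and check what goes in. The reactant `C[C@@H]1C[C@:11]2([O:10][CH2:7]2)[CH2:2]1` is one neutral molecule built of two rings that share a single carbon. One ring is four-membered and all carbon; the other is three-membered and holds one oxygen. The shared atom is C11. In the carbon ring C11 is joined to C2, a methylene group, and to an unlabelled methylene group; opposite C11 stands a carbon that bears a methyl group and one hydrogen. In the oxygen ring C11 is joined to O10 and to C7, again a methylene group. Count the bonds to hydrogen off the drawing: three on the methyl group, one on the carbon that holds it, two on each of the three methylene groups, ten altogether.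

Now the changes, bond by bond. One bond forms and two break. C2-C11 breaks, and the carbon ring is open. C11-C7 breaks, and the oxygen ring is open. C2-C7 forms, and two methylene groups that were both neighbours of C11 are joined to each other. C11-O10 rises to a double bond. The product `C[C@@H]1C[C-:11]=[O+:10][CH2:7][CH2:2]1` is again one molecule, with a single ring. That ring is six-membered and holds the oxygen. Going round it one meets the methyl-bearing carbon, the unlabelled methylene group, C11, O10, C7 and C2. New at the end are two formal charges: C11, left with two neighbours and bare of hydrogen, is drawn negative, and O10 is drawn positive. Nothing is added and nothing leaves; six carbons, one oxygen and ten hydrogens stand on either side, and every hydrogen stays on the carbon that held it.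

The level is ωB97M-V/def2-TZVP on geometries from B3LYP-D3(BJ)/def2-SVP in the gas phase throughout; each barrier is counted from the minimum at the reactant end of the path. A frequency calculation at B3LYP-D3(BJ)/def2-SVP gives the zero-point and thermal terms; the temperature is 298.15 K. For the first reaction, in kcal/mol: 90.2 in electronic energy, 88.5 with zero-point energy, 88.3 as an enthalpy, 88.9 as a free energy (harmonic, 1 atm), 88.7 as a free energy (low modes after Grimme, 1 M).

Now the second reaction, again from what goes in. The reactant `Nc1c[nH]c([NH2:3])[cH:1]1` is one neutral molecule with one ring. The ring is five-membered, with four carbons and one nitrogen that bears a hydrogen. Two of the ring carbons carry amino groups. The amino group with N3 stands on the ring carbon next to the ring nitrogen. C1 lies between the two amino-bearing carbons and bears H1. The remaining ring carbon bears one hydrogen and lies next to the ring nitrogen. Count again: two bonds to hydrogen on each amino group, one on the ring nitrogen, one on each of two ring carbons, seven altogether.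

Two bonds change, and H1 is in both. C1-H1 breaks and N3-H1 forms. C1 and N3 are joined to the same ring carbon, and H1 passes from one to the other. The product `NC1=[C:1]=C([NH3+:3])N[CH-]1` keeps the ring and every bond of the skeleton. N3 holds three hydrogens and a formal positive charge. C1 is bare of hydrogen and is drawn with a double bond to each of its two ring neighbours. The hydrogen-bearing carbon next to the ring nitrogen is drawn with a formal negative charge. Four carbons, three nitrogens and seven hydrogens stand on either side.

From electronic energy to free energy, the second reaction's barrier in kcal/mol reads 85.9 (electronic energy), 83.0 (zero-point energy added), 82.6 (enthalpy), 84.0 (free energy, harmonic, 1 atm), 83.5 (free energy, low modes after Grimme, 1 M). A move of the standard state from 1 atm to 1 M changes neither free-energy barrier: one species goes in and one saddle point comes out in each reaction. What is left of the last step once the standard state is set aside, about -0.1 in the first reaction and about -0.5 kcal/mol in the second, is the low modes' treatment after Grimme.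

Set the two drawings side by side. The first molecule holds one oxygen and the second three nitrogens. The first reaction rebuilds its skeleton: two rings go in, one comes out, and the bonds that change run among carbon and oxygen atoms. The second reaction keeps its ring, and the one atom that moves is a hydrogen. Both reactants are neutral, and both products are drawn with one positive and one negative formal charge. On the atoms involved, in the second reaction a hydrogen is among the atoms whose bonds form or break, in the first reaction none is; both start from one molecule and end as one.

The ring rearrangement is held against its own kind: -1.7 kcal/mol is the first reaction's zero-point step; the 665 reactions from one molecule with no hydrogen among the atoms whose bonds form or break, whose changing bonds close a ring of three, have a median of -1.8, with the first tenth at -2.6 and the last at -1.0 kcal/mol: it lies between the two tenths. For the shift of a hydrogen from ring carbon to amino nitrogen the company is another: among the 624 reactions from one molecule, where a hydrogen goes from carbon to nitrogen, the zero-point step has a median of -3.9 and its first and last tenth at -4.9 and -3.1 kcal/mol: the second reaction's, -2.9 kcal/mol, lies above the last. Put the two molecules next to each other: zero-point energy shifts the second reaction's barrier by -2.9 and the first reaction's by -1.7 kcal/mol; 1.2 kcal/mol lies between the two steps, and the lower one is the second reaction's. Bonds to hydrogen were counted off both reactants, ten in the spiro ether and seven in the diamine; in the calculation above 2,500 cm-1 the first reaction has ten modes in the reactant and ten at the saddle point, the second seven and six; in both the first count equals the number of bonds to hydrogen atoms. C1-H1 is the bond to hydrogen that breaks, and in the computed split the modes above 2,500 cm-1 move the first reaction's barrier by -0.1 and the second's by -5.2 kcal/mol: the second reaction's part is the lower by 5.1 kcal/mol; all other modes together move the first's by -1.6 and the second's by +2.3 kcal/mol. Looking beyond the two drawings, the zero-point step is the lower where a hydrogen is among the atoms whose bonds form or break, as in 79 of 100 pairs of this kind. The modes above 2,500 cm-1 are the stretches of the bonds to hydrogen; in the second reaction the hydrogen whose bond breaks has no such stretch at the saddle point, and that stretch's zero-point energy comes off the barrier. Finally, with the ring rearrangement set against the hydrogen shift, the first reaction's barrier less the second's is +4.3 kcal/mol in electronic energy and +5.2 kcal/mol in free energy (low modes after Grimme, 1 M): the gap moves by no more than 1.0 kcal/mol.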